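`C[CH2:1][OH:9].N#Cc1cccc([CH:8]=[O:5])c1>>C[CH:1]=[O:9].N#Cc1cccc([CH2:8][OH:5])c1`

`C[CH2:1][OH:9].Clc1ccccc1[CH:8]=[O:5]>>C[CH:1]=[O:9].Clc1ccccc1[CH2:8][OH:5]`

Each of the two reactions drawn here, read from left to right, is an uncatalysed transfer of two hydrogens from an alcohol to a carbonyl group.

The alcohol is the same in the 3-cyanophenyl member and the 2-chlorophenyl member: ethanol, whose methylene carbon C1 carries the hydrogen H1 and whose oxygen O9 carries the hydrogen H9. The carbonyl partner in each is an aldehyde, with C8 double-bonded to O5 and attached to a benzene ring. The bond changes are the same in both reactions. H1 passes from C1 to C8 and H9 passes from O9 to O5: H1-C8 and H9-O5 form, and H1-C1 and O9-H9 break. C1-O9 rises to a double bond, and C8-O5 drops to a single bond. The one group that is changed is the aryl group on C8, an atom that gains a bond. In the 3-cyanophenyl member the ring bears a cyano group two ring bonds away from the carbon attached to C8; in the 2-chlorophenyl member it bears a chlorine atom on the ring carbon next to the carbon attached to C8. Each reaction gives acetaldehyde, with C1 as its carbonyl carbon, and a primary alcohol in which C8 carries the former H1 and the aryl group, and O5 carries the former H9.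

One set of geometries, from the gas phase, serves both media; at 1.0 kcal/mol or less a gap counts as too close to call; electronic energy and the level B3LYP-D3(BJ)/def2-SVP hold for every barrier here; the two barriers have one kind of zero: the separated molecules.

The 3-cyanophenyl member comes to a barrier of 19.9 kcal/mol in the gas phase, the 2-chlorophenyl member to one of 17.8 kcal/mol, a gap of 2.1 kcal/mol with the 2-chlorophenyl member as the lower.

In a conductor-like polarizable continuum model of acetonitrile one finds a barrier of 21.8 kcal/mol for the 3-cyanophenyl member and of 20.2 kcal/mol for the 2-chlorophenyl member; the 2-chlorophenyl member's is the lower by 1.6 kcal/mol.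

Set against the gas phase, the conductor-like model of acetonitrile moves the 3-cyanophenyl member's barrier by +1.9 kcal/mol and the 2-chlorophenyl member's by +2.4 kcal/mol; with its sign, as the 2-chlorophenyl member's barrier less the 3-cyanophenyl member's, the gap reads -2.1 kcal/mol and then -1.6 kcal/mol: a move of 0.5 kcal/mol.

Across 250 counted pairs of 226 reactions in this class, a single barrier moves by a median of 2.4 kcal/mol, the gap of a pair by a median of 0.4 kcal/mol, signs left aside; eight of ten gaps keep within 0.9 kcal/mol; of the 136 pairs whose gap is called in the gas phase, the order is kept in the conductor-like model of acetonitrile by 111, turned round by none and too close to call for 25; this pair is among those counted.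

Should a further pair of this class come up, the gap in the conductor-like model of acetonitrile is usually found within 0.9 kcal/mol of the gap in the gas phase; the barriers themselves move at least twice as far: 2.4 kcal/mol in the median against 0.4 kcal/mol; these numbers leave aside how near the continuum model comes to the truth.

The gap of this pair moves by 0.5 kcal/mol, which lies within the 0.9 kcal/mol of eight in ten; and the order stands: the lower barrier is the 2-chlorophenyl member's in the gas phase and in the conductor-like model of acetonitrile.

How often such an estimate holds was counted on some computed cases of the class; for further cases it may hold less often.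

On the same geometries the more reliable ωB97M-V/def2-TZVP gives gas-phase barriers of 28.1 kcal/mol for the 3-cyanophenyl member and 25.8 kcal/mol for the 2-chlorophenyl member.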